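`Fc1cc(F)cc([C:6]2=[CH:7][CH2:3][CH2:8]2)c1`

The bonds to be made and broken today run between the atoms labelled C3, C6, C7 and C8 of this reaction: `Fc1cc(F)cc([C:6]2=[CH:7][CH2:3][CH2:8]2)c1>>Fc1cc(F)cc([C:6]([CH:7]=[CH2:3])=[CH2:8])c1`. As drawn, from left to right, this step is an electrocyclic ring opening of a cyclobutene.

What do you have on the left? Read the ring round with me. C6 is joined to C7 by the double bond, C7 to C3 by a single bond, C3 to C8 by a single bond, and C8 back to C6 by a single bond, so the ring holds four carbon atoms and one double bond. What sits on those atoms? C6 carries the one substituent of the ring, a phenyl group with a fluorine atom at each of its two meta positions. C7 carries one hydrogen. C3 and C8 are methylene carbons, with two hydrogens each.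

Now, which bond has to go? It is C3-C8, the ring bond opposite the double bond: C3-C8 breaks, and the ring opens. Which bonds change their order to make up for it? C3-C7 rises to a double bond, C6-C8 rises to a double bond, and C7-C6 drops to a single bond. No hydrogen moves, and the phenyl group and its two carbon-fluorine bonds stay as drawn. What you have on the right is an open diene: its two methylene ends are C3 and C8, the inner carbon C6 bears the difluorophenyl group, and the inner carbon C7 bears its hydrogen.

Counted from the reactant at its lowest located minimum: electronic energies, gas phase, geometries from B3LYP-D3(BJ)/def2-SVP throughout. Between M06-2X/def2-TZVP and ωB97M-V/def2-TZVP this step's barrier moves by +0.1 kcal/mol: from 37.1 kcal/mol to 37.2 kcal/mol. Eight of ten of the 208 steps of its class computed alike show a move between 0.0 kcal/mol and +0.9 kcal/mol, with a median of +0.3 kcal/mol: this step lies inside that span. The class's median move, +0.3 kcal/mol, is small: what counts on a next step of this class computed alike is the allowance: the barrier at M06-2X/def2-TZVP with the median added came within 0.6 kcal/mol of the barrier at ωB97M-V/def2-TZVP in eight of ten or more of these steps. For this step too the sum came within the allowance: 37.4 kcal/mol, 0.2 kcal/mol from its barrier at ωB97M-V/def2-TZVP.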